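`N#CC/[CH:5]=[S+:3]/[O-:2].C[C:7]#[C:6]Br`

The ring in which the bonds change has five atoms: C5, S3 and O2 from one molecule, C6 and C7 from the other. The whole reaction as drawn, for later reference: `N#CC/[CH:5]=[S+:3]/[O-:2].C[C:7]#[C:6]Br>>C[C:7]1=[C:6](Br)[O:2][S:3][C@H:5]1CC#N`.

The first molecule is `N#CC/[CH:5]=[S+:3]/[O-:2]`. Its three reacting atoms form a chain, C5, S3, O2. C5 is double-bonded to S3, S3 carries a formal plus charge, and O2 is singly bonded to S3 and carries a formal minus charge. C5 bears one hydrogen and a cyanomethyl group, which is a methylene with a cyano group on it. As drawn, the cyanomethyl group is trans to O2 across the double bond.

The second molecule is `C[C:7]#[C:6]Br`: a triple bond between C7 and C6, with a methyl group on C7 and a bromine on C6.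

Now the changes. C5-C7 forms and O2-C6 forms, so the two ends of the chain attach to the two ends of the triple bond. In the same step, C5-S3 drops to a single bond and C7-C6 goes from a triple bond to a double bond. O2 stays bonded to S3, and the drawn formal charges on both atoms are gone.

The product is `C[C:7]1=[C:6](Br)[O:2][S:3][C@H:5]1CC#N`, a neutral five-membered ring with one sulfur, one oxygen and three carbons. Going round it: C7, C6, O2, S3, C5, and back to C7. The one double bond in the ring lies between C7 and C6. The methyl group stays on C7, and the bromine stays on C6, which also carries O2. C5 keeps its hydrogen and its cyanomethyl group and is now bonded to S3 and C7 as well. Those four different groups make C5 a stereocentre, drawn as a single configuration. The cyano group stays intact, one carbon out from the ring.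

As drawn, this reaction is a 1,3-dipolar cycloaddition of a sulfine (a thiocarbonyl oxide) to an alkyne; a card of that class is counted over 39 such reactions that we have computed ourselves, each with a path that joins its two ends; all of them pair a thiocarbonyl S-oxide with an internal alkyne, and vary in the group trans to the oxygen on the thiocarbonyl S-oxide's hydrogen-bearing carbon and in the group on the triple bond across from the methyl group. Energies are electronic energies at ωB97M-V/def2-TZVP//B3LYP-D3(BJ)/def2-SVP in the gas phase; a barrier counts from the separated molecules. Eight of ten barriers of the card lie between 17.9 kcal/mol and 24.1 kcal/mol; the median is 21.2 kcal/mol. As an estimate for a member left out, the median of the others has a mean absolute error of 2.0 kcal/mol; for 49% of the members it lies within two kcal/mol. The card's estimate for this reaction, made without it, comes to 21.2 kcal/mol. The barrier from the calculation itself is 23.5 kcal/mol. This barrier lies inside the span in which eight of ten of the card's barriers lie. At 2.3 kcal/mol too low, the estimate's miss is about as large as the card's mean error of 2.0 kcal/mol. At the saddle point, C5-C7 measures 2.16 Å to 2.31 Å in eight of ten of the card's reactions, 2.28 Å by the card's estimate and 2.28 Å in the calculation; O2-C6 measures 2.09 Å to 2.28 Å in eight of ten of the card's reactions, 2.20 Å by the card's estimate and 2.20 Å in the calculation. The saddle point is early, judged by how far the bond changes have come.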